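Question: on one set of geometries, what does each level of theory do to the barrier and the reaction energy of the step below?

The step is `FC(F)/[C:5](=[CH:6]\CCC[CH:4]=[CH2:7])[CH:2]=[CH2:9]>>FC(F)[C:5]1=[CH:2][CH2:9][CH2:7][C@H:4]2CCC[C@H:6]21`. On C5 sits the difluoromethyl group. C5 is double-bonded to C6 and single-bonded to C2, and C2 is double-bonded to the terminal methylene carbon C9, so C9, C2, C5 and C6 make a chain of four carbons with two double bonds. C6 carries one hydrogen and a tether of three methylene groups. That tether ends at C4, which carries one hydrogen and is double-bonded to the terminal methylene carbon C7.

Comparing the two sides, C6-C4 forms and C9-C7 forms. C5-C2 rises to a double bond, while C6-C5, C2-C9 and C4-C7 each drop to a single bond. The product holds a six-membered ring of C5, C2, C9, C7, C4 and C6, and a five-membered ring of C4, C6 and the three tether carbons. The difluoromethyl group stays on C5. As drawn, from left to right, this step is an intramolecular Diels-Alder reaction.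

The saddle point and the minima on both sides were optimised at B3LYP-D3(BJ)/def2-SVP, and every other level is a single point on those structures. At the saddle point the ring fusion is cis: the two rings meet at a reacting carbon-carbon bond, and the two atoms on its carbons that lie in neither ring are on the same side of that bond.

What does each other level do to the barrier? How high is the barrier at each level? What is the reaction energy at each?

The setting, unless another is named: electronic energy, B3LYP-D3(BJ)/def2-SVP, the gas phase, with a barrier measured from the reactant at its lowest located minimum.

Staying with the same basis set, set against B3LYP-D3(BJ)/def2-SVP, B3LYP/def2-SVP//B3LYP-D3(BJ)/def2-SVP raises the barrier, counted from the reactant at its lowest located minimum, by 4.8 kcal/mol; both barriers are in electronic energy in the gas phase. With a new basis set in place, set against B3LYP-D3(BJ)/def2-SVP, B3LYP-D3(BJ)/def2-TZVP//B3LYP-D3(BJ)/def2-SVP raises the barrier, counted from the reactant at its lowest located minimum, by 1.4 kcal/mol; both barriers are in electronic energy in the gas phase. The remaining levels each bring a different functional and basis set. Next in line, set against B3LYP-D3(BJ)/def2-SVP, M06-2X/6-31G(d)//B3LYP-D3(BJ)/def2-SVP raises the barrier, counted from the reactant at its lowest located minimum, by 1.8 kcal/mol; both barriers are in electronic energy in the gas phase. Then, set against B3LYP-D3(BJ)/def2-SVP, PBE0-D3(BJ)/def2-TZVP//B3LYP-D3(BJ)/def2-SVP lowers the barrier, counted from the reactant at its lowest located minimum, by 1.6 kcal/mol; both barriers are in electronic energy in the gas phase. Last in the series, set against B3LYP-D3(BJ)/def2-SVP, ωB97M-V/def2-TZVP//B3LYP-D3(BJ)/def2-SVP raises the barrier, counted from the reactant at its lowest located minimum, by 4.1 kcal/mol; both barriers are in electronic energy in the gas phase.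

Now the barriers themselves, in the same order of levels. Level after level on the same structures (the saddle point and the minima on both sides, from B3LYP-D3(BJ)/def2-SVP), the barrier in electronic energy above the reactant at its lowest located minimum in the gas phase reads 20.1 kcal/mol at B3LYP-D3(BJ)/def2-SVP, 24.9 kcal/mol at B3LYP/def2-SVP, 21.5 kcal/mol at B3LYP-D3(BJ)/def2-TZVP, 21.9 kcal/mol at M06-2X/6-31G(d), 18.5 kcal/mol at PBE0-D3(BJ)/def2-TZVP and 24.2 kcal/mol at ωB97M-V/def2-TZVP.

Now the reaction energies, again in that order. The step comes with a -39.4 kcal/mol reaction energy between the reactant and the product, each at its lowest located minimum, in electronic energy at B3LYP-D3(BJ)/def2-SVP in the gas phase, and next stands a -36.9 kcal/mol reaction energy between the reactant and the product, each at its lowest located minimum, in electronic energy at B3LYP/def2-SVP//B3LYP-D3(BJ)/def2-SVP in the gas phase. The series continues with a -35.1 kcal/mol reaction energy between the reactant and the product, each at its lowest located minimum, in electronic energy at B3LYP-D3(BJ)/def2-TZVP//B3LYP-D3(BJ)/def2-SVP in the gas phase, then a -45.1 kcal/mol reaction energy between the reactant and the product, each at its lowest located minimum, in electronic energy at M06-2X/6-31G(d)//B3LYP-D3(BJ)/def2-SVP in the gas phase. It closes with a -47.0 kcal/mol reaction energy between the reactant and the product, each at its lowest located minimum, in electronic energy at PBE0-D3(BJ)/def2-TZVP//B3LYP-D3(BJ)/def2-SVP in the gas phase and a -43.6 kcal/mol reaction energy between the reactant and the product, each at its lowest located minimum, in electronic energy at ωB97M-V/def2-TZVP//B3LYP-D3(BJ)/def2-SVP in the gas phase.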